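`CC[C@:7]1(c2ccccn2)[CH2:8][C:1](=O)[O:3]1`

An ethyl group and a pyridine ring, joined through the ring carbon next to its nitrogen, sit on C7 in the step `CC[C@:7]1(c2ccccn2)[CH2:8][C:1](=O)[O:3]1>>CC[C:7](c1ccccn1)=[CH2:8].O=[C:1]=[O:3]`. The step drawn here, read from left to right, is a loss of carbon dioxide from a beta-lactone ([2+2] cycloreversion to an alkene). The reactant `CC[C@:7]1(c2ccccn2)[CH2:8][C:1](=O)[O:3]1` has a four-membered lactone ring made up of C7, C8, C1 and O3. C7 also carries the ring oxygen O3, bears no hydrogen and is the one stereocentre drawn. C8 is a methylene carbon between C7 and C1. C1 is the carbonyl carbon, and its carbonyl oxygen stands outside the ring. Two bonds break across the ring: C8-C1 and C7-O3. C8-C7 rises to a double bond in the alkene `[CH2:8]=[C:7](CC)c1ccccn1`, with C8 as its methylene end. O3-C1 rises to a double bond, and C1 leaves with its two oxygens as carbon dioxide, `O=C=O`. Each barrier stands above the reactant at its lowest located minimum; every structure stays as optimised in the gas phase; a solvent model changes the energy alone; barriers are told in electronic energy, at B3LYP-D3(BJ)/def2-SVP. In the gas phase this step's barrier is 32.8 kcal/mol; in a conductor-like polarizable continuum model of acetonitrile it is 27.9 kcal/mol, and the shift is -4.9 kcal/mol. Looking at all 172 counted steps of this class, the shifts centre on a median of -4.1 kcal/mol, with eight of ten inside -6.8 kcal/mol to -0.6 kcal/mol; this step, itself counted, lies within that span. If a further step of this class is in question, take 4.1 kcal/mol off its barrier in the gas phase to estimate the one in the conductor-like model of acetonitrile; the margin on that is 3.5 kcal/mol, the span's greatest distance from the median; the margin is on the shift alone, not on how true the continuum model is; the margin of this class is larger than half of its median shift (3.5 kcal/mol against 4.1 kcal/mol): in eight of ten counted steps the barrier shifts the same way, by -6.8 kcal/mol at one end and -0.6 kcal/mol at the other. This step's barrier by the rule is 32.8 kcal/mol less 4.1 kcal/mol, which is 28.7 kcal/mol; the barrier computed in the conductor-like model of acetonitrile is 27.9 kcal/mol; the gap, 0.8 kcal/mol, lies inside the margin; with nothing taken off the gap would be 4.9 kcal/mol. On the same geometries the more reliable ωB97M-V/def2-TZVP gives this step a gas-phase barrier of 40.1 kcal/mol.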